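`FC(F)[C:1]([CH:7]=[C:4]=[O:10])=[O:3].C[C:9]#[C:2]C`

Take the bonds that have to be made and broken, O3-C9 and C4-C2 among them: what happens to each in `FC(F)[C:1]([CH:7]=[C:4]=[O:10])=[O:3].C[C:9]#[C:2]C>>C[c:9]1[o:3][c:1](C(F)F)[cH:7][c:4](=[O:10])[c:2]1C`?

The step drawn here, read from left to right, is a [4+2] cycloaddition of an alpha-oxoketene with an alkyne to a 4H-pyran-4-one.

Start with the alpha-oxoketene. O3 is double-bonded to C1, C1 carries the difluoromethyl group and is singly bonded to C7, C7 bears one hydrogen, and C4 is double-bonded to both C7 and O10. In the alkyne, C9 and C2 share a triple bond, and each carries one methyl group. Two bonds form: O3-C9 joins the oxygen end of the oxoketene to one alkyne carbon, and C4-C2 joins the ketene carbon to the other. No bond breaks outright. O3-C1 drops to a single bond, and C1-C7 rises to a double bond. C7-C4 drops to a single bond. C9-C2, a triple bond in the alkyne, is a double bond in the product. O3, C1, C7, C4, C2 and C9 make up the six-membered ring of the product, with O3 as its one ring oxygen. O10 on C4 is the carbonyl oxygen of the product.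

The structures are the gas-phase ones throughout, and a solvent model is laid on them in single-point calculations; barriers are told in electronic energy, at B3LYP-D3(BJ)/def2-SVP; a barrier is counted from the separated molecules. In the gas phase this step's barrier is 12.4 kcal/mol; in a conductor-like polarizable continuum model of toluene it is 12.9 kcal/mol; the shift with the change of medium is +0.5 kcal/mol. Across the 277 steps counted in this class, the shifts centre on a median of +1.4 kcal/mol, with eight of ten inside +0.8 kcal/mol to +1.8 kcal/mol; this step, itself counted, lies below that span. With a further step of the class in view, the class's rule gives that step's barrier in the conductor-like model of toluene as the one in the gas phase plus 1.4 kcal/mol; the margin on that is 0.6 kcal/mol, the farthest that the span runs from its median; the margin tells how well the one medium's barrier can stand in for the other's, nothing on the continuum model's accuracy. Worked through for this step, 12.4 kcal/mol plus 1.4 kcal/mol equals 13.8 kcal/mol, and the calculation in the conductor-like model of toluene has 12.9 kcal/mol, so that 0.9 kcal/mol lies between the two, outside the margin; the barrier in the gas phase, left as it is, lies 0.5 kcal/mol from the value computed in the conductor-like model of toluene: nearer than the rule's estimate. With the geometries unchanged, a better level, ωB97M-V/def2-TZVP, gives this step a gas-phase barrier of 19.6 kcal/mol.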